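Look at which groups sit on the reacting atoms in `Fc1cc(F)cc([C:8]#[CH:5])c1.C1CO[BH:9]O1>>Fc1cc(F)cc(/[CH:8]=[CH:5]/[B:9]2OCCO2)c1`. The step drawn here, read from left to right, is a hydroboration of an alkyne by a free monomeric borane, boron and hydrogen adding to one side over four centres.

What do you find on the alkyne? C8 carries the phenyl ring, and C5, at the open end of the alkyne, carries one hydrogen of its own. That ring has six carbons, with a fluorine atom at each of the two meta positions relative to the alkyne. And on the borane? B9 carries H9 and two oxygen atoms, three neighbours in all. Those oxygens belong to a five-membered ring of boron, two oxygens and two methylene carbons, and the two methylene carbons are bonded to each other. Neither molecule carries a formal charge.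

Which bonds change, then? C5-B9 forms, joining boron to the open end of the alkyne. C8-H9 forms, placing the hydrogen that came from boron on the carbon that holds the phenyl ring. B9-H9 breaks. C5-C8 is drawn as a triple bond in the alkyne and as a double bond on the right-hand side of the arrow.

What is new in the product? C5 now bears B9 and one hydrogen, C8 bears the phenyl ring and the former H9, and B9 holds C5 where H9 stood. Across the new double bond, the phenyl ring and the boron group are drawn trans to each other.

In the steps of this class two molecules meet at the saddle point; either barrier is a height above the separated molecules; energies, harmonic frequencies and geometries are from B3LYP-D3(BJ)/def2-SVP, each gas ideal, 1 atm, 298.15 K. A Gibbs free energy of activation adds to the electronic barrier the changes in zero-point energy, thermal enthalpy and, times minus the temperature, entropy. A barrier of 44.7 kcal/mol in free energy stands beside this step's electronic barrier of 33.3 kcal/mol: the correction is +11.4 kcal/mol. The entropy term alone comes to +12.0 kcal/mol: at the saddle point two molecules move as one unit, and free motion has turned into vibration. With 126 of the class's steps counted the median correction is +12.8 kcal/mol; four in five range from +11.2 kcal/mol to +14.2 kcal/mol; the step told here lies inside that range. On a further step of the class add 12.8 kcal/mol to the electronic barrier and keep a margin of 1.6 kcal/mol: that held in at least four of five counted steps. Tried on this step: 33.3 kcal/mol and 12.8 kcal/mol add up to 46.1 kcal/mol; the calculation gives 44.7 kcal/mol: 1.4 kcal/mol off, inside the margin.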